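We begin at the reactant end of the path, with the whole change written on the board: `CN(C)/[CH:9]=[CH:4]/[CH:8]=[CH:5]/COC[CH:6]=[CH2:7]>>CN(C)[C@@H:9]1[CH2:7][C@@H:6]2COC[C@@H:5]2[CH:8]=[CH:4]1`. As drawn, from left to right, this step is an intramolecular Diels-Alder reaction. Let us read the chain from the nitrogen end. A dimethylamino group stands on C9, C9 carries a double bond to C4, C4 is joined by a single bond to C8, and C8 carries a double bond to C5. From C5 a tether runs through a methylene group, an oxygen atom and a second methylene group to C6, and C6 carries a double bond to the terminal carbon C7.

Now the right-hand side of the arrow. Two new carbon-carbon bonds are drawn there: C5-C6 and C9-C7. In the same step C8-C4 rises to a double bond, C5-C8 drops to a single bond, C4-C9 drops to a single bond and C6-C7 drops to a single bond. The product as drawn holds a six-membered ring of carbon atoms, fused to a five-membered ring that contains the oxygen atom. The dimethylamino group stays on C9, now a ring atom. The two rings meet at a reacting carbon-carbon bond, and at the saddle point the ring fusion is cis.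

We need our terms on the board next. The setting, unless another is named: electronic energy, B3LYP-D3(BJ)/def2-SVP, the gas phase, with a barrier measured from the minimum at the reactant end of the path. Likewise, by bond order is meant the Wiberg bond order in the IAO basis, by charge the IAO charge.

Where does the transition state lie along this path? The transition state comes at 47% of the stretch of the path in which the bonds change. At that point we look at C5-C6 and C9-C7: once 47% of the stretch of the path in which the bonds change lies behind, the electronic energy at B3LYP-D3(BJ)/def2-SVP in the gas phase has come to 19.4 kcal/mol above the minimum at the reactant end of the path; C5-C6 measures 2.12 Å (bond order 0.42), C9-C7 measures 2.27 Å (0.35). How far have the bond changes come at the saddle point? Judged by how far the bond changes have come at the transition state, 39% on average (under 40% early, over 60% late), the transition state is early; the per cent of the stretch says where it lies on the way, which is another measure. And how high is the climb? It comes out as a 19.4 kcal/mol barrier at B3LYP-D3(BJ)/def2-SVP in the gas phase, in electronic energy, above the minimum at the reactant end of the path, with a 23.2 kcal/mol barrier at ωB97M-V/def2-TZVP//B3LYP-D3(BJ)/def2-SVP in the gas phase, in electronic energy, above the minimum at the reactant end of the path beside it. Along the path the bonds change in one stage.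

We read C5-C6 and C9-C7 once more on the other side of the saddle point: once 98% of the stretch of the path in which the bonds change lies behind, the electronic energy at B3LYP-D3(BJ)/def2-SVP in the gas phase has come to 13.8 kcal/mol below the minimum at the reactant end of the path; C5-C6 measures 1.60 Å (bond order 0.94), C9-C7 measures 1.69 Å (0.90). The path goes on beyond the point at 98% of that stretch: the energy there is still 15.3 kcal/mol above the minimum at the product end of the path. The calculation gives a reaction energy of -29.1 kcal/mol at B3LYP-D3(BJ)/def2-SVP in the gas phase, in electronic energy, between the minima at the two ends of the path.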